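Take `c1cc(/[CH:7]=[CH:4]/[CH2:2][N:5]=[N+:9]=[N-:1])ccn1>>c1cc([C@@H:7]([N:1]=[N+:9]=[N-:5])[CH:4]=[CH2:2])ccn1`: the bond to be made is N1-C7, and the bond to be broken is N5-C2. The step drawn here, read from left to right, is a [3,3]-sigmatropic shift of an allylic azide (Winstein rearrangement). What are you looking at on the left? It is a chain of three carbons, C2, C4 and C7, with an azide at one end and a pyridine ring at the other. C2 is a methylene carbon that carries N5, the inner nitrogen of the azide. N9 is the central nitrogen, with a formal positive charge, and N1 is the terminal nitrogen, with a formal negative charge. C4 and C7 share the trans double bond, and each bears one hydrogen. C7 is joined to the ring carbon opposite the ring nitrogen. Where does the double bond go? C4-C7 drops to a single bond, and C2-C4 rises to a double bond. What is new on the right? C7 is a stereocentre, bearing a hydrogen, the pyridine ring, C4 and the azide through N1. C2 is the methylene end of a vinyl group, and N5 is now the terminal nitrogen, with the formal negative charge. In this class one molecule passes through the saddle point; level, geometries and harmonic frequencies: B3LYP-D3(BJ)/def2-SVP, gas phase; both barriers count from the reactant at its lowest located minimum. No vibration is ever at rest; what all of them keep at absolute zero is the zero-point energy, and its change enters the barrier. This step's barrier: 26.0 kcal/mol in electronic energy, 24.6 kcal/mol with zero-point energy; the correction is -1.4 kcal/mol. The class is counted over 71 steps: their median correction is -1.4 kcal/mol, and four in five of them fall between -1.6 kcal/mol and -1.1 kcal/mol; the step told here lies inside that range. Taking 1.4 kcal/mol off the electronic barrier of each of these steps gave the one with zero-point energy to within 0.3 kcal/mol in at least four cases in five: the margin to keep. On this step the rule predicts 24.6 kcal/mol, the calculation finds 24.6 kcal/mol, 0.0 kcal/mol away, inside the margin.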